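We begin at the reactant end of the path, with two separate molecules on the board and every bond as drawn. The whole change reads `O=[N+]([O-])c1ccc([C:6]#[N+:5][O-:9])cc1.C[C:3](F)=[CH2:8]>>C[C@:3]1(F)[O:9][N:5]=[C:6](c2ccc([N+](=O)[O-])cc2)[CH2:8]1`. The step drawn here, read from left to right, is a 1,3-dipolar cycloaddition of a nitrile oxide to an alkene.

Let us walk through the left side. In the molecule with the nitro group, C6 carries a benzene ring, the nitro group stands opposite C6 on that ring, and from C6 a chain runs to N5 and on to O9. C6-N5 is drawn as a triple bond, N5 bears a formal plus charge and O9 a formal minus charge. In the other molecule, C3 carries a fluorine and a methyl group, and a double bond joins it to the methylene end C8.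

Now the right side. C6 is bonded to C8, O9 is bonded to C3, and the atoms C3, O9, N5, C6 and C8 make one ring of five. So two bonds form, C6-C8 and O9-C3. C8-C3 drops to a single bond. C6-N5 is drawn double in the ring, and N5 and O9 carry no formal charge there. C3 now holds fluorine, methyl, O9 and C8.

Heights and distances belong to the calculation. For what comes next, energies are given in electronic energy at B3LYP-D3(BJ)/def2-SVP in the gas phase, unless something else is named, and a barrier is counted from the complex of the two partners. For the bonds, bond orders are Wiberg bond orders in the IAO basis and charges are IAO charges.

Our attention goes to the pair C6 and C8 and the pair O9 and C3. In the calculation, at 1% of the stretch of the path in which the bonds change the electronic energy at B3LYP-D3(BJ)/def2-SVP in the gas phase is 11.8 kcal/mol above the complex of the two partners, with C6-C8 at 2.56 Å (bond order 0.06), O9-C3 at 2.67 Å (0.04).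

Where does the transition state lie? The transition state comes at 26% of the stretch of the path in which the bonds change. The climb to that saddle point comes out as a barrier in electronic energy above the complex of the two partners at B3LYP-D3(BJ)/def2-SVP in the gas phase that comes to 16.5 kcal/mol. Right beside it stands a barrier in electronic energy above the complex of the two partners at ωB97M-V/def2-TZVP//B3LYP-D3(BJ)/def2-SVP in the gas phase that comes to 19.1 kcal/mol.

How far have the two forming bonds come there? The two forming bonds have made 23% of their change in bond order at the transition state, on average: by that measure (under 40% early, over 60% late) it is early; where it lies on the way, in per cent of the stretch, is another measure.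

Do C6-C8 and O9-C3 change together or one after the other? Along the path C6-C8 changes before O9-C3. C6-C8 is half changed at 39% of the stretch of the path in which the bonds change, and O9-C3 is half changed at 59% of that stretch.

We return to the atoms C6, C8, O9 and C3. Along the computed path, at 98% of the stretch of the path in which the bonds change the electronic energy at B3LYP-D3(BJ)/def2-SVP in the gas phase is 35.8 kcal/mol below the complex of the two partners, with C6-C8 at 1.54 Å (bond order 0.99), O9-C3 at 1.57 Å (0.84). The point at 98% of that stretch is not the path's end: its energy stands 8.0 kcal/mol above the minimum at the product end of the path. The calculation gives a reaction energy of -43.8 kcal/mol in electronic energy between the minima at the two ends of the path at B3LYP-D3(BJ)/def2-SVP in the gas phase. On the same geometries the more reliable ωB97M-V/def2-TZVP gives this step a reaction energy of -53.7 kcal/mol.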